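`N[O:2][C@@H:6]1N[NH:4][C@@H:7]1O`

Which bonds among the labelled atoms C6, C7, O2 and N4 have to be made and broken in `N[O:2][C@@H:6]1N[NH:4][C@@H:7]1O>>N[O:2][C@@H:7](O)[CH:6]1N[NH:4]1`? Sorted by what happens to the bonds, this step stands with steps that start from one molecule, from two public data sets, recomputed alike, in which likewise a carbon-nitrogen bond forms, a carbon-oxygen bond forms, a carbon-nitrogen bond breaks and a carbon-oxygen bond breaks. Membership goes by the changing bonds and by which of them share an atom, not by what else the molecule bears; the largest member has 10 non-hydrogen atoms.

C6-N4 forms, C7-O2 forms, C6-O2 breaks and C7-N4 breaks.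

What is the reactant? It is a four-membered ring of two carbons and two nitrogens. C6 is bonded to C7 and to the ring nitrogen that carries no label, and that nitrogen is bonded to N4, which is bonded to C7.

What sits at the reacting atoms? C6 bears one hydrogen and O2, and O2 carries an amino group. C7 bears one hydrogen and a hydroxyl group. N4 bears one hydrogen, as does the unlabelled nitrogen.

What is new in the product? A three-membered ring of C6, N4 and the unlabelled nitrogen has appeared, and C7 stands outside this ring, bonded to C6. C7 now bears O2 with its amino group, the hydroxyl group and one hydrogen.

Which atoms take part at the saddle point? There the reacting atoms C6, O2, C7 and N4 form a ring of four atoms.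

The geometries come from B3LYP-D3(BJ)/def2-SVP; the barriers, electronic energies in the gas phase, count from the minimum at the reactant end of the path. -2.1 kcal/mol: by so much this step's barrier moves from M06-2X/def2-TZVP, 78.5 kcal/mol, to ωB97M-V/def2-TZVP, 76.4 kcal/mol. The class's own record, 107 steps computed alike: a median move of -2.1 kcal/mol, eight of ten from -3.6 kcal/mol to -0.8 kcal/mol: this step lies inside that span. The barrier at M06-2X/def2-TZVP with the class's median added came within 1.5 kcal/mol of the barrier at ωB97M-V/def2-TZVP in eight of ten or more of these steps: allow for as much on a next step of the class. Taken as it is, this step's barrier at M06-2X/def2-TZVP misses the one at ωB97M-V/def2-TZVP by 2.1 kcal/mol; once the median is added the distance is 0.0 kcal/mol (the sum: 76.4 kcal/mol): within the allowance. This step belongs to the 107 steps counted.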